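`[N-:9]=[N+:8]=[O:7].CC(C)[C:3]#[C:5]C`

The ring of five reacting atoms at the saddle point, O7, N8, N9, C3 and C5, belongs to the reaction `[N-:9]=[N+:8]=[O:7].CC(C)[C:3]#[C:5]C>>CC(C)[c:3]1[n:9][n:8][o:7][c:5]1C`. The step drawn here, read from left to right, is a 1,3-dipolar cycloaddition of nitrous oxide to an alkyne. Nitrous oxide, `[N-:9]=[N+:8]=[O:7]`, is drawn as a chain of three atoms: N9 at one end bears the formal negative charge, N8 in the centre bears the formal positive charge, and O7 stands at the other end. The alkyne `C[C:5]#[C:3]C(C)C` has its triple bond between C3 and C5, with an isopropyl group on C3 and a methyl group on C5. New in the product `C[c:5]1[o:7][n:8][n:9][c:3]1C(C)C` are the bonds O7-C5 and N9-C3, which close a five-membered ring; C5 now bears O7 and the methyl group, and C3 bears N9 and the isopropyl group. C5-C3, drawn triple in the alkyne, and O7-N8 and N8-N9, drawn double in nitrous oxide, become bonds of that ring. Both barriers count from the separated molecules, at B3LYP-D3(BJ)/def2-SVP in the gas phase, with geometries and harmonic frequencies of that level; in this class two molecules meet at the saddle point. Zero-point energy is what a molecule's vibrations keep at absolute zero; a barrier takes in its change from starting point to saddle point. This step's barrier: 22.7 kcal/mol in electronic energy, 23.5 kcal/mol with zero-point energy; the correction is +0.8 kcal/mol. In the 119 steps counted for this class the median correction is +0.6 kcal/mol, four in five from +0.5 kcal/mol to +0.7 kcal/mol; this step's correction lies over that range. With only the electronic barrier of a further step in hand: add 0.6 kcal/mol, keep 0.1 kcal/mol as margin; at least four of five counted steps lay inside. The rule's answer for this step is 23.3 kcal/mol, the calculated barrier 23.5 kcal/mol; they part by 0.2 kcal/mol: outside the margin.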